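At the reactant end of the path no bond has started to change, and the groups that matter all stand on or next to one carbon. The reaction as drawn is `COC(OC)[C@@H:3]([C:9](C)=[O:6])[SiH:2](C)C>>COC(OC)/[CH:3]=[C:9](\C)[O:6][SiH:2](C)C`. The step drawn here, read from left to right, is a 1,3-shift of a silyl group from carbon to oxygen.

Take the reactant atom by atom. C3 carries four different groups and is drawn with a defined configuration. The four are one hydrogen, the silicon Si2, the carbonyl carbon C9, and an acetal carbon that bears two methoxy groups and a hydrogen of its own. Si2 carries, besides C3, one hydrogen and two methyl groups. C9 carries a methyl group and is double-bonded to O6, which has no other neighbour. The molecule is therefore a methyl ketone with a silyl group on the carbon next to the carbonyl, and that same carbon also bears the acetal. Si2 and O6 are not bonded in this structure: three bonds separate them along the chain through C3 and C9.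

Now compare the two sides of the drawing. Four bonds change in the step: one forms, one breaks, and two change their order. Si2-O6 forms. Si2-C3 breaks. C3-C9 rises to a double bond. C9-O6 drops to a single bond.

The product is a silyl enol ether. O6 now stands between C9 and Si2. C9 keeps its methyl group and has become a carbon of the new alkene. C3, the other alkene carbon, has three neighbours: C9, its hydrogen and the acetal carbon. The defined configuration drawn at C3 in the reactant is gone, and the product carries a defined geometry at its double bond. Si2 takes its hydrogen and its two methyl groups along unchanged. The acetal carbon and its two methoxy groups stay attached to C3 on both sides of the drawing, and the methyl group stays on C9.

A bond's progress is the share made of its change in Wiberg bond order from end to end of the path; the energies, electronic, in the gas phase, at B3LYP-D3(BJ)/def2-SVP, count from the minimum at the reactant end of the path. The barrier comes to 30.8 kcal/mol, the reaction energy to -6.8 kcal/mol. The saddle point has Si2-O6 at 1.96 Å (bond order 0.44) and Si2-C3 at 2.27 Å (bond order 0.38). On the mean the two forming and breaking bonds have come 55% of their way at the saddle point; the 56 steps of its class computed alike show a median of 54%, eight of ten between 52% and 55%: this step lies at the upper edge of that span, within a point of its end. Cut in two at their median reaction energy, -7.7 kcal/mol, these steps stand so: the more downhill half has its saddle points at a median of 54%, the other half at 54%: within a point of each other: in this class the two halves do not part; this step is of the less downhill half. Three classes computed alike, in the order of their median reaction energies, each with that median and with the median of how far the bonds have come at its saddle points: a 1,3-dipolar cycloaddition of an azimine to an alkyne, 298 steps: -50.3 kcal/mol, 30%; this step's class, 56 steps: -7.7 kcal/mol, 54%; a Chugaev elimination, 61 steps: +3.3 kcal/mol, 45%. Within 2 points of the median of this step's class: there lie eight of ten or more of its steps, and so much a next step of the class has to allow for.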